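In `C[C:5]#[N+:2][CH-:4]/[C:7](C)=[N:1]/C>>C[c:5]1[n:2][cH:4][c:7](C)[n:1]1C`, a methyl group sits on C5 and another on N1, the two atoms that have to meet. C7, the neighbour of N1, carries a third methyl group, and C4 carries one hydrogen. The formal positive charge stands on N2 and the formal negative charge on C4, and these two atoms link C5 to C7 in an open chain.

As drawn, from left to right, this step is a ring closure of a C-imidoyl nitrile ylide to an imidazole.

Which bonds have to change? The one new bond is C5-N1, and as drawn nothing breaks. The product holds a five-membered ring. C5-N2 is drawn as a triple bond in the reactant, C7-N1 as a double bond and C4-C7 as a single bond, and the product draws them as bonds of the ring. What is open is how close C5 and N1 have come at the transition state, and what the neighbouring bonds look like at that point.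

Take the distance. The optimised structure has a C5-N1 distance of 2.62 Å at the transition state, set against a C5-N1 distance of 1.38 Å at the product end of the path.

How much of the new bond exists at that separation? Here bond orders are Wiberg bond orders in the IAO basis and charges are IAO charges. The calculation finds a bond order of 0.17 for C5-N1 at the transition state, and C5-N1 has covered 8% of the way to its product bond order.

And the neighbouring bonds? The same structure carries a bond order of 2.08 for C5-N2, a bond order of 1.71 for C7-N1 and a bond order of 1.15 for C4-C7.

Has charge moved on the two atoms that are to bond? The carbon side has C5 with a charge of 0.03 e at the reactant end of the path, beside C5 with a charge of 0.09 e at the transition state. Across the gap stand N1 with a charge of -0.33 e at the reactant end of the path and N1 with a charge of -0.34 e at the transition state.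

Where does this structure lie between reactant and product? The saddle point is early.

Energy comes next. Unless something else is named, an energy here is an enthalpy at B3LYP-D3(BJ)/def2-SVP in the gas phase, and a barrier is counted from the minimum at the reactant end of the path.

How high is the climb to this saddle point? The calculation gives a barrier in enthalpy above the minimum at the reactant end of the path at B3LYP-D3(BJ)/def2-SVP in the gas phase that comes to 0.6 kcal/mol.

And where does the step end, once the ring is closed? It closes with a -60.0 kcal/mol reaction energy in enthalpy between the minima at the two ends of the path at B3LYP-D3(BJ)/def2-SVP in the gas phase.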